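Notes to self on this one. In `C[C:2]1=[CH:8][CH2:4][CH2:11][CH:10]=[C:6]1C(C)C`, C4 and C11 are ring neighbours, each with two hydrogens; C4 is bonded to the alkene carbon C8 and C11 to the alkene carbon C10. The methyl group sits on C2, next to C8, and the isopropyl group on C6, next to C10. In `[CH:3]#[C:5]Cl`, C5 carries chlorine and C3 carries a hydrogen. The whole step as drawn: `CC(C)[C:6]1=[CH:10][CH2:11][CH2:4][CH:8]=[C:2]1C.Cl[C:5]#[CH:3]>>CC(C)[c:6]1[c:2](C)[cH:8][cH:4][cH:11][cH:10]1.Cl[CH:5]=[CH2:3]`.

As drawn, from left to right, this step is a transfer of two hydrogens from a cyclohexadiene to an alkyne, drawn as one step.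

On the product side stand `C[c:2]1[cH:8][cH:4][cH:11][cH:10][c:6]1C(C)C`, a benzene ring with the methyl and isopropyl groups on the neighbouring ring atoms C2 and C6, and `[CH2:3]=[CH:5]Cl`, which is chloroethene. H4 passes from C4 to C3: H4-C4 breaks and H4-C3 forms. H11 passes from C11 to C5: C11-H11 breaks and H11-C5 forms. C4 and C11 each end with one hydrogen. C3-C5 is a triple bond in the alkyne and a double bond in chloroethene, where C5 carries chlorine and the former H11, and C3 carries two hydrogens, one of them the former H4. The single bonds C4-C11, C4-C8, C11-C10 and C6-C2 gain double-bond character. C10-C6 and C2-C8, drawn double in the cyclohexadiene, end as bonds of the benzene ring.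

Each reaction energy is taken between the separate, relaxed molecules of the two sides; all energies are electronic energies in the gas phase; one set of geometries, optimised at B3LYP-D3(BJ)/def2-SVP, serves both levels. This step's reaction energy is -55.3 kcal/mol at M06-2X/def2-TZVP and -56.3 kcal/mol at ωB97M-V/def2-TZVP; that is a shift of -1.0 kcal/mol. For this class (46 counted steps), the median shift is -0.8 kcal/mol and eight of ten fall between -1.2 kcal/mol and -0.2 kcal/mol; this step, one of those counted, lies inside that span. For a further step of this class, the estimate of the reaction energy at ωB97M-V/def2-TZVP is the value at M06-2X/def2-TZVP less 0.8 kcal/mol, allowing 0.6 kcal/mol, that span's farthest reach from its median; that margin is on the change of level alone; the margin, 0.6 kcal/mol, is more than half of the median's 0.8 kcal/mol: the rule tells which way the reaction energy shifts rather than by how much. This step by the rule: -55.3 kcal/mol less 0.8 kcal/mol comes to -56.1 kcal/mol, where ωB97M-V/def2-TZVP gives -56.3 kcal/mol, a gap of 0.2 kcal/mol, inside the margin; taken over unchanged, the value at M06-2X/def2-TZVP would lie 1.0 kcal/mol from the one at ωB97M-V/def2-TZVP.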